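Student: How does `COC(=O)[C:9](C#N)=[N+:6]=[N-:4]` add to `[CH2:5]=[CH:1]NC(C)=O`, and how high is the barrier on the way?

Tutor: Begin with the bonds. Two bonds form, C9-C5 and N4-C1, and each joins one molecule to the other. C9-N6 drops to a single bond. C5-C1 drops to a single bond as well. N6-N4 is drawn as a double bond on both sides of the arrow.

Now place those atoms in the molecules. In the molecule with the nitrogen chain, C9 carries the ester group and the cyano group. C9 is joined to N6, and N6 is joined to the end nitrogen N4. As drawn, N6 has a formal positive charge and N4 a formal negative charge. In the other molecule, C1 carries the nitrogen of the amide group, and C5 is the methylene end of the double bond.

Link the ends and the product can be read off. C9 is bonded to C5, N4 is bonded to C1, and the chain of C9, N6, N4, C1 and C5 closes on itself. The product `COC(=O)[C@@:9]1(C#N)[CH2:5][C@@H:1](NC(C)=O)[N:4]=[N:6]1` has a five-membered ring with N6 and N4 as neighbours. The ester and cyano groups both stay on C9, and the amide nitrogen stays on C1.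

The structures leave some questions open. Where on the path does the transition state lie? How high is it? And do C9-C5 and N4-C1 change together or one after the other?

For the walk along the path we need two conventions. What follows is electronic energy at B3LYP-D3(BJ)/def2-SVP in the gas phase wherever nothing else is named, with each barrier counted from the complex of the two partners. Also, by bond order is meant the Wiberg bond order in the IAO basis, by charge the IAO charge.

Walk from the reactant end and watch the two pairs of atoms that have to bond. At 26% of the stretch of the path in which the bonds change the electronic energy at B3LYP-D3(BJ)/def2-SVP in the gas phase is 21.8 kcal/mol above the complex of the two partners, with C9-C5 at 2.31 Å (bond order 0.20), N4-C1 at 2.35 Å (0.19).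

Now look for the top of the energy profile. The transition state lies at 42% of the stretch of the path in which the bonds change, and judged by how far the bond changes have come, the transition state is early. How high is that top? The calculation gives a barrier of 24.6 kcal/mol in electronic energy above the complex of the two partners at B3LYP-D3(BJ)/def2-SVP in the gas phase. Beside it stands a barrier of 28.5 kcal/mol in electronic energy above the complex of the two partners at ωB97M-V/def2-TZVP//B3LYP-D3(BJ)/def2-SVP in the gas phase.

Keep walking toward the product end, and look again at the same two pairs of atoms, with their distances and bond orders. At 77% of the stretch of the path in which the bonds change the electronic energy at B3LYP-D3(BJ)/def2-SVP in the gas phase is 8.5 kcal/mol above the complex of the two partners, with C9-C5 at 1.71 Å (bond order 0.85), N4-C1 at 1.92 Å (0.69).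

That leaves the question of sequence. Take each new bond in turn and ask where on the path it passes the midpoint of its change. C9-C5 reaches half of its change at 47% of the stretch of the path in which the bonds change, and N4-C1 reaches half of its change at 52% of that stretch.

And the path as a whole? The path has a single stage.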